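In `Cc1[o+][c-:1][n:8]([CH:3]=O)c1O>>Cc1o[c:1]([CH:3]=O)[n:8]c1O`, the formyl group, with C3 as its carbon, sits on the ring nitrogen N8, and N8 is directly bonded to C1, a ring carbon carrying a formal negative charge. This step is classed by the bonds that change in it: a carbon-carbon bond forms and a carbon-nitrogen bond breaks; the other members are steps that start from one molecule, taken from a public data set and computed anew, that share this pattern. For the class it counts which bonds change and which of them share an atom, nothing else in the molecule; no member has more than 10 non-hydrogen atoms. The reactant is built on a five-membered ring of three carbons, one nitrogen and one oxygen. C1 stands between N8 and the ring oxygen, and that oxygen bears a formal positive charge, which leaves the molecule neutral overall as drawn, with opposite formal charges on adjacent ring atoms. C1 has its two ring neighbours and carries a lone pair as drawn. The other two ring carbons are bonded to each other: the one attached to the ring oxygen bears a methyl group, and the one attached to N8 bears a hydroxyl group. C3 is bonded to N8, to a doubly bound oxygen and to one hydrogen. In the step, C1-C3 forms and C3-N8 breaks, and the two bonds share C3. In the product, C1 bears the formyl group, N8 has only its two ring neighbours, and neither ring atom carries a formal charge.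

Geometries from B3LYP-D3(BJ)/def2-SVP; on them electronic energies in the gas phase, barriers from the minimum at the reactant end of the path. The barrier of this step: 36.5 kcal/mol at B3LYP/def2-SVP; 37.1 kcal/mol at B3LYP-D3(BJ)/def2-SVP; the move, +0.6 kcal/mol. Of its class 155 steps are computed alike: for them that move has a median of +0.3 kcal/mol, and eight of ten lie between -0.3 kcal/mol and +0.8 kcal/mol: this step lies inside that span. A small median move, +0.3 kcal/mol: what counts on a next step of this class computed alike is the allowance, 0.6 kcal/mol around the barrier at B3LYP/def2-SVP with the median added: it held in eight of ten or more of these steps. Taken as it is, this step's barrier at B3LYP/def2-SVP misses the one at B3LYP-D3(BJ)/def2-SVP by 0.6 kcal/mol; once the median is added the distance is 0.3 kcal/mol (the sum: 36.8 kcal/mol): within the allowance. This step is itself among the 155 steps counted.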